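The one bond to break in `N#C[C:7]1(C#N)[CH2:8][N:3]1c1cccnc1>>N#C[C-:7](C#N)[N+:3](c1cccnc1)=[CH2:8]` is C7-C8, and no new bond between atoms has to be made. The reactant is an aziridine, a three-membered ring of two carbons and one nitrogen. Of the ring atoms, C7 carries two cyano groups and no hydrogen: its four neighbours are N3, C8 and the two cyano carbons. C8 is a methylene carbon, bonded to N3 and C7 and carrying two hydrogens. N3 has three neighbours: C7, C8 and a carbon of a pyridine, a six-membered ring with one nitrogen. That carbon is separated from the pyridine nitrogen by one further carbon. With the ring open, C7 and C8 are joined only through N3. The product is an azomethine ylide, neutral overall, with formal charges on two adjacent atoms. N3-C8 rises to a double bond, N3 now bears a formal positive charge, and C7 bears a formal negative charge.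

Of this reaction's class 49 reactions are computed by us and summarised on a card (the numbers of one class's reactions, counted together); each is, as drawn, a ring opening of an aziridine to an azomethine ylide; they all start from an aziridine-2,2-dicarbonitrile with an aryl or hetaryl group on nitrogen. A barrier counts from the minimum at the reactant end of the path; all energies are electronic, at ωB97M-V/def2-TZVP//B3LYP-D3(BJ)/def2-SVP in the gas phase. The barriers on the card centre on a median of 32.6 kcal/mol and, for eight of ten, stay between 32.1 kcal/mol and 33.5 kcal/mol. The card checks itself: one member is left out and estimated by the median of the rest, and so each in turn; the mean miss is 0.6 kcal/mol, and 98% of the members are met within two kcal/mol. The other members' median gives this reaction 32.6 kcal/mol. For this reaction the calculation gives a barrier of 33.1 kcal/mol. Against the card's middle eight tenths this barrier lies inside the span. The estimate is 0.5 kcal/mol too low; this miss is about as large as the card's mean error, 0.6 kcal/mol. At the saddle point, C7-C8 measures 2.00 Å to 2.02 Å in eight of ten of the card's reactions, 2.01 Å by the card's estimate and 2.01 Å in the calculation.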